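`C[C:3](C)=[C:6]=O.c1coc([C:4]#[CH:5])c1>>C[C:3]1(C)[C:6](=O)[C:4](c2ccco2)=[CH:5]1`

`C[C:3](C)=[C:6]=O.Cl[C:4]#[CH:5]>>C[C:3]1(C)[C:6](=O)[C:4](Cl)=[CH:5]1`

One class holds both reactions shown: taken from left to right as drawn, either one is a [2+2] cycloaddition of a ketene with an alkyne to a cyclobutenone.

The group on C4 is the one change: a 2-furyl ring in the 2-furyl member, a chlorine atom in the chloro member. The left-hand side of each reaction has two separate molecules. One is a ketene with two methyl groups on C3, C3 doubly bonded to C6, and an oxygen on C6. The other is an alkyne, with C4 triply bonded to C5 and a hydrogen on C5. The right-hand side has one molecule, a cyclobutenone, and its ring is made of four carbon atoms. Two bonds form, C3-C5 and C6-C4, and neither is present on the left-hand side. C3-C6 drops to a single bond. C4-C5, a triple bond on the left-hand side, is a double bond on the right-hand side. No pair of bonded atoms is separated: each bond of the left-hand side is present on the right-hand side in some order. On both sides the changed group stands directly on C4, one of the atoms whose bonds change. On the left-hand side C4 is an alkyne carbon; on the right-hand side it is the ring carbon between C5 and the carbonyl carbon C6. In the 2-furyl member, the oxygen and the remaining carbons of the 2-furyl ring stand further off.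

Reactants and products keep the structures optimised at B3LYP-D3(BJ)/def2-SVP, where their harmonic frequencies are computed as well; the four reaction energies are computed at B3LYP-D3(BJ)/def2-SVP for the gas phase; lower means more negative or less positive, and a lower member is named only where the two differ by more than 1.0 kcal/mol; both reaction energies are defined alike: the difference between the separate, relaxed molecules of the two sides, with the left-hand side subtracted; the conditions behind a free energy are an ideal gas at 1 atm for each molecule, and 298.15 K; where two molecules become one, the free motion of two is traded for vibration in one, and the entropy so lost puts the reaction energy in free energy above the electronic one.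

Taken in electronic energy, the reaction energy is -48.7 kcal/mol in the 2-furyl member's case and -52.1 kcal/mol in the chloro member's; the difference comes to 3.4 kcal/mol, and the lower value belongs to the chloro member.

The reaction energies in free energy are -31.9 kcal/mol (the 2-furyl member) and -37.0 kcal/mol (the chloro member): the chloro member is lower in reaction energy by 5.1 kcal/mol.

The chloro member's reaction energy less the 2-furyl member's equals the energy of an exchange on paper, in which the chloro member's reaction runs forwards and the 2-furyl member's backwards.

Between electronic energy and free energy the shifts in reaction energy are +16.8 kcal/mol for the 2-furyl member, +15.1 kcal/mol for the chloro member; that takes the difference from -3.4 kcal/mol to -5.1 kcal/mol: a change of 1.7 kcal/mol.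

For 63 pairs from 55 reactions of the class, signs aside, the median is 15.6 kcal/mol for a reaction energy's shift and 0.6 kcal/mol for a difference's change, and 1.5 kcal/mol bounds the change in eight pairs out of ten; 57 pairs can be ranked in electronic energy, and in free energy the ranking is unchanged in 54, reversed in none and lost, as too close, in 3; that count includes this pair.

If the pair is a new one of this class, no correction is applied: the difference in electronic energy is taken over in free energy, and eight times out of ten that misses by 1.5 kcal/mol or less; the lower member stays the lower in 54 of 57 pairs that can be ranked; the 0.6 kcal/mol of a difference compares with 15.6 kcal/mol for a reaction energy on its own: at least double; the 1.5 kcal/mol reflects how the differences scatter, not how accurate the harmonic treatment is.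

In this pair the difference changes by 1.7 kcal/mol, outside the rule's 1.5 kcal/mol; and the chloro member keeps the lower reaction energy from electronic energy to free energy.

How often such an estimate holds was counted on some computed cases of the class; for further cases it may hold less often.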